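Which bonds change when the labelled step `C[N:4]1[C:7](=[O:3])[C:2](=O)[C:8](Cl)=[C:6]1c1cccc(C(F)(F)F)c1>>C/[N:4]=[C:6](\c1cccc(C(F)(F)F)c1)[C:8](Cl)=[C:2]=O.[C-:7]#[O+:3]` is read from left to right, and what stands on each side?

The bonds to be broken are N4-C7 and C7-C2.

As drawn, from left to right, this step is a loss of carbon monoxide from a pyrrole-2,3-dione to an imidoylketene.

Between atoms that are unbonded in the reactant, the drawing makes no bond. The reactant is a five-membered ring of one nitrogen and four carbons. In it, N4 carries a methyl group and is bonded to C7 and C6. C7 is a carbonyl carbon with its double bond to O3, and it is bonded to the neighbouring carbonyl carbon C2. C2 is bonded to C8, which carries the chlorine atom and a double bond to C6. C6 closes the ring to N4 and carries a phenyl ring with a trifluoromethyl group in the meta position.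

The left side has one molecule and the right side has two. The larger product is an open chain. Its N4 still carries the methyl group, and C6 still carries the substituted phenyl ring. N4-C6 rises to a double bond, which makes this end an imine. C8-C6 drops to a single bond. C2-C8 rises to a double bond, and C2 keeps its double bond to oxygen, which gives the cumulated ketene unit with the chlorine atom on C8. The smaller product is carbon monoxide, made of C7 and O3. C7-O3 is drawn there as a triple bond, with a formal negative charge on C7 and a formal positive charge on O3.

By reaction energy is meant the difference between the separate, relaxed molecules of the two sides; both levels are run on one set of geometries, from B3LYP-D3(BJ)/def2-SVP; the energies are electronic, in the gas phase.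

From B3LYP/def2-SVP to B3LYP-D3(BJ)/def2-SVP this step's reaction energy goes from 42.1 kcal/mol to 46.2 kcal/mol: the reaction energy shifts by +4.1 kcal/mol.

In this class, with 226 steps counted, the shift has a median of +3.9 kcal/mol, eight of ten from +3.4 kcal/mol to +4.2 kcal/mol; among those counted, this step lies inside that span.

On a further step of the class, the estimate of the reaction energy at B3LYP-D3(BJ)/def2-SVP is the value at B3LYP/def2-SVP plus 3.9 kcal/mol; the margin is 0.5 kcal/mol, as far as that span reaches from the median; what the margin covers is the shift's spread among the counted steps, not the error of either level.

Applied to this step, the rule turns 42.1 kcal/mol into 46.0 kcal/mol (plus 3.9 kcal/mol), where B3LYP-D3(BJ)/def2-SVP gives 46.2 kcal/mol; the difference, 0.2 kcal/mol, is inside the margin. With the geometries unchanged, a better level, ωB97M-V/def2-TZVP, gives this step a reaction energy of +35.8 kcal/mol.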